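The forecaster thought first of the two molecules on the page and of how they would meet. The step as drawn is `[CH2:5]=[NH+:3][CH2-:7].FC(F)[C:8]1=[CH:1]CCC1>>FC(F)[C@@:8]12CCC[C@@H:1]1[CH2:7][NH:3][CH2:5]2`. As drawn, from left to right, this step is a 1,3-dipolar cycloaddition of an azomethine ylide to an alkene. The group on the reacting carbon of the ring sits under the dipole's middle atom, and the ring that holds the reacting double bond points away from that atom. Partner A is `[CH2:5]=[NH+:3][CH2-:7]`, which bears N3, C5 and C7, and partner B is `FC(F)[C:8]1=[CH:1]CCC1`, which bears C1 and C8.

In partner A, N3 stands between the two carbon ends C5 and C7, with a double bond drawn to C5, a formal positive charge on N3 and a formal negative charge on C7. In partner B, C8 and C1 are the two ends of a double bond in a five-membered carbocycle. C8 carries the difluoromethyl group and a ring carbon, while C1 carries one hydrogen and a ring carbon. Two bonds form, C5-C8 and C7-C1, and they close a five-membered ring that holds N3. The C8-C1 bond drops to a single bond, and so does C5-N3. In the product, C8 is a quaternary centre.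

The forecaster reasoned that two new carbon-carbon bonds, bought with the loss of two pi bonds, would make the step strongly exothermic. It reasoned that the transition state should therefore be early, with both forming bonds still long. The forecaster argued that the two ends of the alkene would behave differently. It reasoned that approach at C8 would be worse, since C8 should become a quaternary centre. The forecaster thought that the inductively withdrawing difluoromethyl group should prefer to stand next to the carbon taking up developing negative character as the ylide attacked. Both effects should point the same way, and the forecaster concluded that C7-C1 would be the shorter forming bond at the transition state, with C5-C8 noticeably longer. For the barrier, the forecaster judged the unsubstituted ylide to be a high-lying and very reactive dipole. It assumed that the alkene would carry only weak inductive activation and offer a modest orbital gap. The trisubstituted ring alkene should add some further cost at C8, and the forecaster inferred a single figure for the barrier above the separated partners from these points.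

The orbitals of the two partners open the calculation's account. It places the HOMO of partner A at -4.3 eV at B3LYP-D3(BJ)/def2-SVP and the LUMO of partner B at -0.1 eV at B3LYP-D3(BJ)/def2-SVP. Across the pair, the gap from the HOMO of partner A to the LUMO of partner B at B3LYP-D3(BJ)/def2-SVP, 4.2 eV, is smaller than the gap from the HOMO of partner B to the LUMO of partner A at B3LYP-D3(BJ)/def2-SVP, 7.1 eV.

For the energies, the setting, unless another is named: electronic energy, ωB97M-V/def2-TZVP//B3LYP-D3(BJ)/def2-SVP, the gas phase, with a barrier measured from the separated molecules. Over the whole step, the calculation arrives at a -76.5 kcal/mol reaction energy between the separate, relaxed molecules of the two sides, in electronic energy at ωB97M-V/def2-TZVP//B3LYP-D3(BJ)/def2-SVP in the gas phase. The two partners pay for their deformation: the electronic distortion energy of partner A at B3LYP-D3(BJ)/def2-SVP in the gas phase, 3.8 kcal/mol, is smaller than that of partner B, 5.1 kcal/mol. Against these costs stands an electronic interaction energy of -15.0 kcal/mol between the two distorted partners at the transition state at B3LYP-D3(BJ)/def2-SVP in the gas phase. The climb on the path has two readings. One is a barrier that comes to 1.9 kcal/mol above the complex of the two partners, in electronic energy at ωB97M-V/def2-TZVP//B3LYP-D3(BJ)/def2-SVP in the gas phase. Its counterpart is a barrier that comes to -2.9 kcal/mol above the separated molecules, in electronic energy at ωB97M-V/def2-TZVP//B3LYP-D3(BJ)/def2-SVP in the gas phase. The blind forecast of 13.0 kcal/mol for the barrier in electronic energy above the separated molecules at ωB97M-V/def2-TZVP//B3LYP-D3(BJ)/def2-SVP in the gas phase proved 15.9 kcal/mol too high. The separated molecules first bind to a complex that lies 4.8 kcal/mol below them; the saddle point lies above that complex and below the separated molecules: hence the minus sign.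

The geometry of the saddle point comes next. At the transition state, the reacting atoms form a ring of five atoms. The optimised structure has a single imaginary frequency of 201i cm-1. C8 carries the difluoromethyl group, and its new bond to C5 stands at this point as C5-C8 at 2.59 Å at the transition state. The forecast of 2.40 Å for C5-C8 proved 0.19 Å too short. At the other end of the alkene, the saddle point has C7-C1 at 2.55 Å. The forecast of 2.15 Å for C7-C1 proved 0.40 Å too short. At the close of the step, these bonds stand as C5-C8 at 1.56 Å at the product end of the path and C7-C1 at 1.55 Å.

What do the electrons do at the saddle point? Bond orders are Wiberg bond orders in the IAO basis, at B3LYP-D3(BJ)/def2-SVP. The bond order of C5-C8 at the transition state, 0.18, and that of C7-C1, 0.21, are about the same. Among the bonds of the two partners, the structure has a C5-N3 bond order of 1.36 at the transition state, a C8-C1 bond order of 1.64 and an N3-C7 bond order of 1.38. The two new bonds can also be compared through a synchronicity of 0.94 at the transition state. At the transition state, C7-C1 and C5-C8 are about equally far along. The two forming bonds have made 17% of their change in bond order on average at the transition state. Where, then, does the saddle point sit on the path? The blind forecast that the transition state would be early holds: the transition state is early.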